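`COC[C:1]1=[C:2](c2ccccc2)[O:8][C:4](=[O:6])[C:3]1=[O:7]`

Two bonds, O8-C4 and C4-C3, are the ones to watch in the reaction as drawn, `COC[C:1]1=[C:2](c2ccccc2)[O:8][C:4](=[O:6])[C:3]1=[O:7]>>COC[C:1]([C:2](c1ccccc1)=[O:8])=[C:3]=[O:7].[C-:4]#[O+:6]`. As drawn, from left to right, this step is a loss of carbon monoxide from a furan-2,3-dione to an alpha-oxoketene.

What do you start from? The reactant, `COC[C:1]1=[C:2](c2ccccc2)[O:8][C:4](=[O:6])[C:3]1=[O:7]`, is a ring of five atoms, four carbons and one oxygen. Now walk round it with the labels. C1 is double-bonded to C2, C2 is joined to O8, O8 is joined to C4, C4 is joined to C3, and C3 is joined back to C1. C4 carries O6 as a carbonyl oxygen, and C3 carries O7 in the same way. You therefore have two neighbouring carbonyl carbons, and C4 is the one that is bonded to the ring oxygen O8.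

What stands on these atoms beyond the ring? C1 carries a methoxymethyl group, attached through its methylene carbon. C2 carries a phenyl group, attached directly. C3 and C4 carry only their carbonyl oxygens. The methoxymethyl group therefore stands next to C3 and C2, and the phenyl group stands next to O8 and C1.

Which bonds are broken, and which are made? O8-C4 breaks and C4-C3 breaks. As drawn, no bond is made between atoms that were apart. The two breaks take C4 and O6 out of the ring as one unit. That unit is the second product, `[C-:4]#[O+:6]`, carbon monoxide, drawn with a triple bond between C4 and O6, a formal negative charge on C4 and a formal positive charge on O6. In the reactant, C4-O6 is drawn as a double bond.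

And what becomes of the atoms left behind? O8-C2 rises to a double bond, and O8 is now a ketone oxygen on C2, which still carries its phenyl group. C1-C2 drops to a single bond. C3-C1 rises to a double bond. O7 stays on C3, drawn double on both sides of the arrow. The atoms C1, C3 and O7 are the ketene unit of the first product, `COC[C:1](=[C:3]=[O:7])[C:2](=[O:8])c1ccccc1`. In that product C1 carries the methoxymethyl group, the ketone carbon C2 and the double bond to C3.

At B3LYP-D3(BJ)/def2-SVP in the gas phase: electronic energies, counted from the minimum at the reactant end of the path; a bond's progress is the share made of its change in Wiberg bond order between the path's two ends. 33.7 kcal/mol is the barrier, +23.3 kcal/mol the reaction energy. The saddle point in numbers: O8-C4 2.12 Å (bond order 0.21) and C4-C3 2.17 Å (bond order 0.29). On the mean the two breaking bonds have come 73% of their way at the saddle point; the 158 steps of its class computed alike show a median of 69%, eight of ten between 65% and 74%: this step lies at the upper edge of that span, within a point of its end. Of these steps the half with a reaction energy of +18.8 kcal/mol or under has its saddle points at a median of 67%, the other half at 72%: in this class the bonds have come less far at the saddle points of the less uphill steps; this step is of the more uphill half. Three classes, computed alike and ordered by their median reaction energies, each with that median and, behind it, the median of how far the bonds have come at its saddle points: 123 steps of the kind a 1,3-dipolar cycloaddition of an azomethine ylide to an alkyne: -67.2 kcal/mol, 21%; 68 steps of the kind a [2+2] cycloaddition of two ketenes to a cyclobutane-1,3-dione: -27.8 kcal/mol, 39%; this step's own class, 158 steps: +18.8 kcal/mol, 69%. Of every 100 steps of this step's class 78 have the bond in O8-C4's place further along at the saddle point, 0 the one in C4-C3's place, and in 22 the two are level or no call can be made; for this step no call can be made. Eight of ten or more of the steps of this step's class keep within 5 points of its median; allow for as much on a next step of the class; less far the less uphill that next step is. For steps of this kind the more reliable ωB97M-V/def2-TZVP puts the reaction energy about 7 kcal/mol lower than B3LYP-D3(BJ)/def2-SVP does, which would make it about +16 kcal/mol for this step. At ωB97M-V/def2-TZVP the median reaction energy for this step's class would be about +12 kcal/mol in place of +18.8 kcal/mol.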